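Let us start with what stands on the board. We have `CC[C:9](=[CH2:8])[CH:4]=[O:5]`: C9 carries an ethyl group, a terminal methylene C8 and the aldehyde carbon C4, which is double-bonded to O5. So C8, C9, C4 and O5 make a chain of four atoms with two double bonds drawn at its ends. The other molecule is `C1C[CH:6]=[CH:2]1`, a ring of four carbons in which C2 and C6 share the one double bond and each has a ring methylene as neighbour.

Now the product, `CC[C:9]1=[CH:4][O:5][C@H:6]2CC[C@H:2]2[CH2:8]1`. C8-C2 forms and O5-C6 forms. C8-C9 drops to a single bond, C4-O5 drops to a single bond, C2-C6 drops to a single bond, and C9-C4 rises to a double bond. At the saddle point the reacting atoms form a ring of six atoms, and the approach we have located is the exo one.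

All structures on both sides and at the saddle point belong to B3LYP-D3(BJ)/def2-SVP; every other level is applied to those structures as they stand. What do we want to know? How high is the barrier at the level of the geometries, and what does each further level give for the same step?

We need a convention for the energies: barriers are counted from the separated molecules; unless something else is named they are given in electronic energy, in the gas phase, at B3LYP-D3(BJ)/def2-SVP. With that, the calculation finds a 17.0 kcal/mol barrier in electronic energy above the separated molecules at B3LYP-D3(BJ)/def2-SVP in the gas phase. Across the step we have a reaction energy in electronic energy between the separate, relaxed molecules of the two sides at B3LYP-D3(BJ)/def2-SVP in the gas phase that comes to -34.6 kcal/mol.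

We take the remaining levels by name, beginning with those that keep the basis set. Next on the board is a 15.4 kcal/mol barrier in electronic energy above the separated molecules at PBE0-D3(BJ)/def2-SVP//B3LYP-D3(BJ)/def2-SVP in the gas phase. Against our starting value, in electronic energy in the gas phase, the change from B3LYP-D3(BJ)/def2-SVP to PBE0-D3(BJ)/def2-SVP//B3LYP-D3(BJ)/def2-SVP lowers the barrier, counted from the separated molecules, by 1.6 kcal/mol. For the whole step this level returns a reaction energy in electronic energy between the separate, relaxed molecules of the two sides at PBE0-D3(BJ)/def2-SVP//B3LYP-D3(BJ)/def2-SVP in the gas phase that comes to -43.1 kcal/mol.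

Then we write a 20.8 kcal/mol barrier in electronic energy above the separated molecules at ωB97X-D/def2-SVP//B3LYP-D3(BJ)/def2-SVP in the gas phase. Here, in electronic energy in the gas phase, the change from B3LYP-D3(BJ)/def2-SVP to ωB97X-D/def2-SVP//B3LYP-D3(BJ)/def2-SVP raises the barrier, counted from the separated molecules, by 3.8 kcal/mol. Beside it stands a reaction energy in electronic energy between the separate, relaxed molecules of the two sides at ωB97X-D/def2-SVP//B3LYP-D3(BJ)/def2-SVP in the gas phase that comes to -39.9 kcal/mol.

What remains is the level with the other basis set, for which we obtain a 22.3 kcal/mol barrier in electronic energy above the separated molecules at M06-2X/6-311+G(d,p)//B3LYP-D3(BJ)/def2-SVP in the gas phase. Its single points yield a reaction energy in electronic energy between the separate, relaxed molecules of the two sides at M06-2X/6-311+G(d,p)//B3LYP-D3(BJ)/def2-SVP in the gas phase that comes to -34.6 kcal/mol. As for the barrier, in electronic energy in the gas phase, the change from B3LYP-D3(BJ)/def2-SVP to M06-2X/6-311+G(d,p)//B3LYP-D3(BJ)/def2-SVP raises the barrier, counted from the separated molecules, by 5.3 kcal/mol.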